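`C/[CH:2]=[CH:6]/[CH2:4][CH2:3]/[CH:8]=[CH:5]/C(N)=O>>C[C@@H:2]([CH:6]=[CH2:4])[C@@H:5](C(N)=O)[CH:8]=[CH2:3]`

`C/[CH:2]=[CH:6]/[CH2:4][CH2:3]/[CH:8]=[CH:5]/Cl>>C[C@@H:2]([CH:6]=[CH2:4])[C@@H:5](Cl)[CH:8]=[CH2:3]`

Read from left to right, both reactions drawn here are of one class: each is a Cope rearrangement.

Both reactions share one carbon skeleton and change the same atoms. In the carbamoyl member and in the chloro member alike, the reactant is an open-chain diene whose six-carbon chain runs C2, C6, C4, C3, C8, C5, with double bonds C2-C6 and C8-C5 and a methyl group on C2. C4 and C3 are the two methylene carbons in the middle of this chain. The new bond C2-C5 forms between the outer ends of the two double bonds, and the bond C4-C3 breaks. In the same step C2-C6 drops to a single bond and C8-C5 drops to a single bond; C6-C4 rises to a double bond and C3-C8 rises to a double bond. The one group that is changed stands on C5: the carbamoyl member carries a carbamoyl group there, joined through its carbonyl carbon, and the chloro member carries a chlorine atom. C5 is itself a reacting atom, one end of the new bond. In each product C2 and C5 are neighbouring stereocentres: C2 bears the methyl group and the vinyl group C6-C4, and C5 bears the changed group and the vinyl group C8-C3.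

No structure is optimised anew in the solvent model: the geometries are the gas-phase ones; the kind of energy and the level stay the same throughout: electronic energy, at B3LYP-D3(BJ)/def2-SVP; which barrier is the lower is said only for gaps over 1.0 kcal/mol; both members' barriers are counted from the reactant at its lowest located minimum.

The carbamoyl member's barrier stands at 32.1 kcal/mol and the chloro member's at 33.4 kcal/mol in the gas phase, a gap of 1.3 kcal/mol with the carbamoyl member as the lower.

For the carbamoyl member the barrier in a conductor-like polarizable continuum model of toluene is 32.3 kcal/mol, for the chloro member it is 33.4 kcal/mol: the carbamoyl member has the lower one, by 1.1 kcal/mol.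

The barriers move by +0.2 kcal/mol for the carbamoyl member and by 0.0 kcal/mol for the chloro member between the gas phase and the conductor-like model of toluene; the gap between the two, counted as the chloro member's barrier less the carbamoyl member's, changes from +1.3 kcal/mol to +1.1 kcal/mol, by 0.2 kcal/mol.

Across 249 counted pairs of 192 reactions in this class, 0.1 kcal/mol is the median size of a barrier's move and 0.1 kcal/mol that of a gap's; eight of ten gaps move by 0.3 kcal/mol or less; 150 of the pairs have a gap that is called in the gas phase: in the conductor-like model of toluene the order is kept in 146 of these, turned round in none and too close to call in 4; the count holds this pair too.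

Where a further pair of the class comes in, carry the gap over from the gas phase to the conductor-like model of toluene unchanged and allow 0.3 kcal/mol, which covers eight cases of ten; a barrier by itself moves by 0.1 kcal/mol in the median, no further than a gap (0.1 kcal/mol); how true the continuum model is lies outside these numbers.

This pair's own move of the gap, 0.2 kcal/mol, lies within the 0.3 kcal/mol of eight in ten; and the order stands: the lower barrier is the carbamoyl member's in the gas phase and in the conductor-like model of toluene.

How often such an estimate holds was counted on some computed cases of the class; for further cases it may hold less often.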